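At the transition state between this furan and this substrate, which of the two new carbon-carbon bonds is the shorter?

Here is the step as drawn: `C(=C(C)C)Cc1c(OC)c(c(O)c(C(/[CH:3]=[CH:7]/c2cccn2C)=O)c1)CC=C(C)C.o1[cH:9][cH:6][cH:4][cH:5]1>>O(C)c1c(c(c(cc1CC=C(C)C)C(=O)[C@@H:3]1[C@@H:9]2[CH:6]=[CH:4][C@@H:5](O2)[C@H:7]1c1cccn1C)O)CC=C(C)C`. The reaction is a Diels-Alder reaction.

Read the labels with me, and keep your pencil on the drawing. In the substrate, C3 and C7 are the two carbons of the alkene. C3 carries the carbonyl group, and the other side of that carbonyl is an aryl ring. C7 carries a pyrrole ring with a methyl group on its nitrogen. The aryl ring bears a hydroxyl group, a methoxy group and two prenyl side chains, none of them on a reacting atom. Now the furan: C5 and C9 are its two carbons bonded to oxygen, and C4 and C6 stand between them.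

What has to change? C7-C5 forms and C3-C9 forms. C3-C7 turns into a single bond. In the furan ring, C5-C4 and C6-C9 drop to single bonds, and C4-C6 turns into a double bond. In the product the oxygen bridges C5 and C9.

You can see that the two alkene carbons carry different groups, and that leaves questions open. Do the two new bonds look alike at the saddle point? How have the old bonds changed there? And which partner gives electrons to the other?

One note for what comes: GFN2-xTB supplied both the charges and the Wiberg bond orders. Both geometries and energies were computed with OrbMol v2, which is a neural network potential. The potential was trained to match ωB97M-V/def2-TZVPD. Geometries and energies both include a correction from a small network trained on similar steps at the potential's target DFT level.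

Look at the saddle point: C7-C5 at the saddle point, 2.02 Å, is shorter than C3-C9, 2.18 Å. For comparison, the finished bonds show C7-C5 at 1.56 Å at the product end and C3-C9 at 1.57 Å in the path's last minimum. The two new bonds carry a C7-C5 bond order of 0.41 in the transition structure and a C3-C9 bond order of 0.31.

What about the old bonds? The alkene shows a C3-C7 bond order of 1.35, and the furan ring shows a C5-C4 bond order of 1.29 and a C6-C9 bond order of 1.31. Between those two furan bonds stands a C4-C6 bond order of 1.56.

Which partner gives electrons? Here the furan has given up electron density at the saddle point, and the substrate has taken up electron density at the saddle point.

Now you are ready for the energy, so what is the barrier? For the energies, values are gas-phase electronic energy, counted from the complex of the two partners. The computation finds a 27.6 kcal/mol barrier. The barrier counts from one arrangement and conformer of the partners, and a lower one is not ruled out.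

And where does the step come out? The product side carries an energy of reaction of -1.4 kcal/mol, between the path's two minima. The carbonyl group on the alkene lies under the diene (endo), and the other approach is not told here.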